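The bonds to be made and broken in `C=[C-:7]/[NH+:8]=[C:5](\C)O.C[CH2:6]C>>C=[C:7]([NH:8][CH:5](C)O)[CH:6](C)C` are these: C6-C7 and C5-H6 form, C6-H6 breaks. C5-N8 drops to a single bond in the same step. The central carbon of the propane, C6, gives up H6 to C5 and is joined to C7 in its place. As drawn, C7 bears the formal negative charge and N8 the formal positive charge; in the product both atoms are neutral. C5 carries a methyl group and a hydroxyl group on both sides of the arrow, and the methylene end at C7 stands unchanged.

How high does the saddle point of this step stand above the two separated molecules? And how far does that number differ from one level to another? The saddle point and the minima on both sides were optimised at B3LYP-D3(BJ)/def2-SVP, in gas phase; every other level named here is a single point on those structures. For what follows, barriers are counted from the separated molecules; unless something else is named they are given in electronic energy, in the gas phase, at B3LYP-D3(BJ)/def2-SVP.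

Start with the dispersion term: at B3LYP-D3(BJ)/def2-SVP, in electronic energy, the D3(BJ) dispersion term lowers the barrier, counted from the separated molecules, by 6.9 kcal/mol. Next comes the change of both functional and basis set: going from B3LYP-D3(BJ)/def2-SVP to ωB97M-V/def2-TZVP//B3LYP-D3(BJ)/def2-SVP, in electronic energy in the gas phase, raises the barrier, counted from the separated molecules, by 7.9 kcal/mol. As for the barriers themselves, keeping the structures of the saddle point and of the minima on both sides as B3LYP-D3(BJ)/def2-SVP gave them, the barrier in electronic energy above the separated molecules in the gas phase is 33.6 kcal/mol at B3LYP-D3(BJ)/def2-SVP, 40.5 kcal/mol at B3LYP/def2-SVP and 41.6 kcal/mol at ωB97M-V/def2-TZVP.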